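Notes to self on the allene plus aminoalkyne step. What the forecaster could see: the two drawn reactants, the drawn product, the list of bonds that change, and the method and medium to be used. What it could not see: any energy, length, bond order or charge from the calculation. To fix the names, partner A is `C=[C:1]=[CH:2][CH2:5]C`, which bears C1, C2, H5 and C5, and partner B is `[CH:7]#[C:8]N`, which bears C7 and C8. The whole step with labels is `C=[C:1]=[CH:2][CH2:5]C.N[C:8]#[CH:7]>>C=[C:1]([C:8](N)=[CH2:7])/[CH:2]=[CH:5]\C`.

Reading the drawings only. C1 is the middle carbon of the allene, C2 is the next carbon along, and C5 is the methylene carbon that carries a methyl group and H5. On the other molecule, C8 bears the amino group and C7 is the terminal carbon. C8-C1 forms and C7-H5 forms, while C5-H5 breaks. C2-C5 rises to a double bond, C7-C8 drops from a triple to a double bond, and C1-C2 drops to a single bond. The reacting atoms C1, C2, C5, H5, C7 and C8 make up a ring of six atoms at the transition state. The product is `C=C(N)C(=C)/C=C\C`.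

Now the forecast. The forecaster reasoned that the nitrogen lone pair would push electron density onto the terminal carbon of the alkyne, so that this carbon should be the natural place for the moving hydrogen to land. It reasoned that the carbon with the amino group could tolerate positive character while it bonds to the allene. The forecaster thought that the conjugated diene in the product should act as a pull on the reaction. On the cost side, the forecaster argued that the cyclic arrangement would stretch the allylic bond to hydrogen and that an amino group should not help the alkyne in the way an acceptor would. It expected the polarisation and the diene formation to trim the barrier relative to a bare alkyne. For the geometry, the forecaster pictured the breaking bond as stretched moderately, and it expected the forming bond to hydrogen to be still long. The hydrogen was expected to sit closer to C5 than to C7. The forecaster judged the transition state as a whole to be a central one.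

On to the calculation, geometry before energy. The breaking bond starts as C5-H5 measuring 1.11 Å at the reactant end of the path, and the optimised saddle point has C5-H5 measuring 1.25 Å at the transition state. For this bond, the forecast of 1.33 Å for C5-H5 was 0.08 Å too long, which counts as a hit. The hydrogen's new bond appears as C7-H5 measuring 1.51 Å, on its way to C7-H5 measuring 1.09 Å at the product end of the path. The blind forecast of 1.50 Å for C7-H5 at the transition state was 0.01 Å too short, which counts as a hit. The carbon-carbon contact comes out as C8-C1 measuring 2.24 Å, against C8-C1 measuring 1.49 Å at the product end of the path.

For the energy a convention is needed: unless something else is named, an energy here is an electronic energy at ωB97M-V/def2-TZVP on geometries from B3LYP-D3(BJ)/def2-SVP in the gas phase, and a barrier is counted from the separated molecules. The climb to the saddle point is a 32.6 kcal/mol barrier in electronic energy above the separated molecules at ωB97M-V/def2-TZVP//B3LYP-D3(BJ)/def2-SVP in the gas phase. On the height, the blind forecast of 30.0 kcal/mol for the barrier in electronic energy above the separated molecules at ωB97M-V/def2-TZVP//B3LYP-D3(BJ)/def2-SVP in the gas phase was 2.6 kcal/mol too low.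

Next question: how far have the bonds come at the saddle point? A note on definitions: bond orders are Wiberg bond orders in the IAO basis and charges are IAO charges, at B3LYP-D3(BJ)/def2-SVP. In the computed structure, C5-H5 stands at 36% of its change in bond order at the transition state, and C7-H5 stands at 32% of its change in bond order. For the carbon-carbon bond, C8-C1 stands at 30% of its change in bond order. Across the set, on average the three forming and breaking bonds stand at 33% of their change in bond order. Concerning the position of the saddle point along the path, the blind forecast that the transition state would be central does not hold: the saddle point is early.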